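`C/[CH:3]=[CH:6]/[CH:4]=[CH:2]/Cl.C[CH:1]=[O:8]>>C[C@@H:3]1[CH:6]=[CH:4][C@H:2](Cl)[O:8][C@@H:1]1C`

`C/[CH:3]=[CH:6]/[CH:4]=[CH:2]/C#N.C[CH:1]=[O:8]>>C[C@@H:3]1[CH:6]=[CH:4][C@H:2](C#N)[O:8][C@@H:1]1C`

One class holds both reactions shown: taken from left to right as drawn, either one is a hetero-Diels-Alder reaction of a diene with a heterodienophile.

The chloro member and the cyano member start from the same partner, acetaldehyde, `C[CH:1]=[O:8]`, and both end in a ring built from the same six atoms. On the left-hand side of each reaction stand two separate molecules: the acetaldehyde, with its C1-O8 double bond, and an open-chain diene with double bonds at C3-C6 and C4-C2 and a methyl group on C3. On the right-hand side stands one molecule, a six-membered ring running C3, C6, C4, C2, O8, C1 and back to C3. The right-hand side has two bonds that the left-hand side lacks: the new bond C3-C1 and the new bond C2-O8. The double bonds at C3-C6, C4-C2 and C1-O8 are gone, and each drops to a single bond. C6-C4 rises to a double bond. The one group that is changed is the chloro group of the chloro member, which is a cyano group in the cyano member. On the left-hand side it sits on C2, the end carbon of the diene. On the right-hand side it sits on C2 again, the ring carbon bonded to O8 and C4. It therefore stands directly on an atom whose bonds change.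

Which member has the lower, that is the more negative, reaction energy is said only for differences above 1.0 kcal/mol; only the kind of energy changes; level and medium stay B3LYP-D3(BJ)/def2-SVP and the gas phase; both reaction energies are defined alike: the difference between the separate, relaxed molecules of the two sides, with the left-hand side subtracted; the four numbers rest on the structures optimised at B3LYP-D3(BJ)/def2-SVP, on which the harmonic frequencies are computed at the same level; free energy is meant at 298.15 K, with each molecule as an ideal gas at 1 atm; both reactions join two molecules into one; the entropy lost with the free motion of two molecules enters only the free energy, with a plus sign. The chloro member's reaction energy in electronic energy amounts to -27.2 kcal/mol, the cyano member's to -15.2 kcal/mol, so that the chloro member lies 12.0 kcal/mol lower. Taken in free energy, the reaction energy is -6.8 kcal/mol in the chloro member's case and 4.2 kcal/mol in the cyano member's; the two differ by 11.0 kcal/mol, with the chloro member the lower. Run the cyano member's reaction forwards and the chloro member's backwards, on paper: the energy of that exchange is the cyano member's reaction energy less the chloro member's. The chloro member's reaction energy shifts by +20.4 kcal/mol between electronic energy and free energy; the cyano member's shifts by +19.4 kcal/mol; that takes the difference from +12.0 kcal/mol to +11.0 kcal/mol: a change of 1.0 kcal/mol. The count for this class covers 479 pairs built from 470 reactions: the median shift of a reaction energy is 18.9 kcal/mol in size, the median change of a difference 0.3 kcal/mol; eight in ten differences change by 0.7 kcal/mol or less; of 337 pairs with a lower member in electronic energy, that member is still the lower in free energy in 317, the other one in none, and the call is too close in 20; this pair is part of that count. For a pair of the class that was not counted, the difference in electronic energy serves as the estimate in free energy, to within 0.7 kcal/mol eight times out of ten; in 317 of the 337 ranked pairs the lower member stays the same; the 0.3 kcal/mol of a difference compares with 18.9 kcal/mol for a reaction energy on its own: at least double; agreement between the two settings is counted; the accuracy of the harmonic treatment is a separate matter. In this pair the difference changes by 1.0 kcal/mol, outside the rule's 0.7 kcal/mol; and the chloro member keeps the lower reaction energy from electronic energy to free energy.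

How often such an estimate holds was counted on some computed cases of the class; for further cases it may hold less often.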